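`O=c1o[cH:3][cH:4][cH:2][cH:6]1.C1CC1[CH:1]=[CH2:8]>>O=C1O[C@@H:3]2[CH:4]=[CH:2][C@H:6]1[C@@H:1](C1CC1)[CH2:8]2`

`O=c1o[cH:3][cH:4][cH:2][cH:6]1.Clc1cccc([CH:1]=[CH2:8])c1>>O=C1O[C@@H:3]2[CH:4]=[CH:2][C@H:6]1[C@@H:1](c1cccc(Cl)c1)[CH2:8]2`

As drawn, from left to right, either reaction is a Diels-Alder reaction of a 2-pyrone with an alkene. The cyclopropyl member and the 3-chlorophenyl member differ in one group, the substituent on C1 of the alkene. In the cyclopropyl member this group is a saturated three-membered carbon ring; in the 3-chlorophenyl member it is a benzene ring bearing chlorine meta to its point of attachment. The other partner is the same in both reactions: a pyrone, a six-membered unsaturated lactone whose ring oxygen is bonded to the carbonyl carbon. Its diene runs from C3 through C4 and C2 to C6, with C3 bonded to the ring oxygen and C6 to the carbonyl carbon. In the alkene, C1 carries the varied group and one hydrogen, and C8 is a methylene end. Two bonds form in both reactions, C6-C1 and C3-C8, and neither drawing shows a bond that breaks. C1-C8 drops to a single bond, C4-C3 and C6-C2 each drop to a single bond, and C2-C4 rises to a double bond. C1 is one end of the new bond C6-C1, so the varied group stands directly on a reacting atom. Each product is a bicyclic lactone. Its bridgeheads, C3 and C6, are linked by the C2-C4 double bond, by the oxygen and carbonyl carbon of the lactone, and by C1-C8, and the varied group remains on C1.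

The zero of both barriers is the separated molecules; the barriers are given at B3LYP-D3(BJ)/def2-SVP, in the gas phase, all of them; both kinds of energy are computed on one set of geometries, optimised at B3LYP-D3(BJ)/def2-SVP, with the harmonic frequencies from there; at 1.0 kcal/mol or less a gap counts as too close to call; a free energy here means 298.15 K and an ideal gas at 1 atm for every molecule; two freely moving molecules have become one body at the saddle point, which trades translation and rotation for vibration, and the free energy counts this trade where the electronic energy does not. The cyclopropyl member comes to a barrier of 16.4 kcal/mol in electronic energy, the 3-chlorophenyl member to one of 13.2 kcal/mol; the 3-chlorophenyl member's is the lower by 3.2 kcal/mol. In free energy one finds a barrier of 31.0 kcal/mol for the cyclopropyl member and of 28.2 kcal/mol for the 3-chlorophenyl member, a gap of 2.8 kcal/mol with the 3-chlorophenyl member as the lower. Going from electronic energy to free energy, the barrier of the cyclopropyl member moves by +14.6 kcal/mol, that of the 3-chlorophenyl member by +15.0 kcal/mol; with its sign, as the 3-chlorophenyl member's barrier less the cyclopropyl member's, the gap reads -3.2 kcal/mol and then -2.8 kcal/mol: a move of 0.4 kcal/mol. With 183 pairs of 132 reactions of this class counted, a gap moves by 0.4 kcal/mol in the median where a barrier moves by 15.0 kcal/mol (sizes alone), and by 0.7 kcal/mol or less in eight pairs of ten; counted over the 132 pairs whose gap is called in electronic energy: the same order in free energy in 119, the other order in 1, too close to call in 12; this pair is among those counted. As for a further pair of this class, the gap in free energy is usually found within 0.7 kcal/mol of the gap in electronic energy; the barriers themselves move at least twice as far: 15.0 kcal/mol in the median against 0.4 kcal/mol; the 0.7 kcal/mol comes from the spread of the gaps' moves and says nothing of the error of the harmonic treatment. This pair's own move of the gap, 0.4 kcal/mol, lies within the 0.7 kcal/mol that covers eight cases of ten; the pair's order holds: the 3-chlorophenyl member has the lower barrier in electronic energy and in free energy.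

How often such an estimate holds was counted on some computed cases of the class; for further cases it may hold less often.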